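How high is the barrier when this aldehyde meets this iridium hydride? We put the aldehyde and the iridium hydride on the board together: `CC(C)CCn1cc(COc2cc(F)ccc2[CH:1]=[O:6])nn1.[IrH+:3]<-1<-2<-3<-4<-5(<-[c]6(C)[c]1(C)[c-]4([c]2(C)[c]36C)C)[N:5](S(=O)(c1ccc(C)cc1)=O)CC[NH2:7]5>>CC(C)CCn1cc(COc2cc(F)ccc2[CH2:1][OH:6])nn1.[Ir+:3]<-1<-2<-3<-45(<-[c]6([c]4(C)[c]3([c]1([c-]62C)C)C)C)[N:5](S(=O)(=O)c1ccc(cc1)C)CC[NH:7]5`. The step is the reduction of a carbonyl group by an iridium hydride and the amine bound beside it. An arrow in the drawing marks a ligand atom that lends electrons to the metal, and arrows from neighbouring carbons stand together for one side-on hold. OrbMol v2 (a neural network potential) provided the energies and structures. We read the metal first: Ir3 carries H3, N7 and N5, N7 carries H7, and O6 sits on C1. The aldehyde carbon C1 is attached to a benzene ring bearing fluorine and an ether oxygen, and that ether leads through a methylene group to a triazole ring with an isopentyl tail. The ligands of Ir3 at the start include pentamethylcyclopentadienyl and a tosylated ethylenediamine. In the drawing C1-H3 and O6-H7 form, and Ir3-H3 and N7-H7 break. The whole is neutral, as the charges drawn on the metal and on its ring cancel, and at the start and at the end the two drawn molecules make up one complex.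

The forecaster was given the drawing, the kind of step, the method and a note on the starting form, and no number. The forecaster reasoned that the methylated ring ligand pushed density onto the metal and made the hydride on Ir3 electron-rich, while the tosyl group on N5 pulled density away and left N7-H7 fairly acidic. It took the start to hold O6 to H7 by a hydrogen bond already, with C1 near H3, and part of the approach cost paid before the climb. An aldehyde looked like a good acceptor with little crowding at C1, and the ether oxygen on the ring seemed to offset the pull of fluorine, which suggested a moderate barrier. It pictured one concerted but uneven transfer, hydride first and proton after, and judged that poorly stabilised charge separation kept the saddle point from being very early, with Ir3-H3 stretched only modestly. For the energy change it weighed the new carbon-hydrogen and oxygen-hydrogen bonds and the nitrogen donation into the metal against the lost hydride, and with the alcohol still held to N7 it settled on a modestly downhill step.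

OrbMol v2 was fitted to ωB97M-V/def2-TZVPD; a small network trained at this level on like steps corrected the electronic energies. Zero-point energy is not part of the electronic energies, while a hydrogen moves in this step. Gas-phase electronic energy is meant, counted from the starting form. We arrive at a 20.8 kcal/mol barrier. The start is one located arrangement of the partners, in one conformer, which need not be the lowest. The guess for the barrier, 9.0 kcal/mol, proved 11.8 kcal/mol too low. The step ends 2.6 kcal/mol above its start, and the forecast of -5.0 kcal/mol for end minus start came out 7.6 kcal/mol too low.

We turn to the lengths, starting at the metal and the amine. Before the step Ir3-H3 is 1.61 Å, at the transition state 1.95 Å, and N7-H7 passes from 1.02 Å before the step to 1.14 Å at the saddle. On the carbonyl side, C1-H3 runs from 1.25 Å at the transition state to 1.10 Å after the step, and after the step O6-H7 is 0.97 Å. O6-C1 is 1.22 Å before the step, 1.32 Å at the transition state and 1.41 Å after the step. At the transition state the hydride lies nearer to carbon than to the metal but still bridges both, and the proton is on the move. The angle Ir3-H3-C1 is 142° in the transition state, and the angle N7-H7-O6 is 159° at the saddle. The saddle-point length of O6-H7 is left out, as the method fixes it less well. In the arrangement computed, the aromatic ring on C1 points away from the ring ligand of Ir3. Ir3-N7 reads 2.10 Å in the transition state, against 2.15 Å before the step and 1.96 Å after the step, and Ir3-N5 moves from 2.11 Å through 2.09 Å at the saddle point to 2.03 Å. On C1-H3 at the transition state the forecaster named 1.58 Å, which is 0.33 Å too long, and on Ir3-H3 at the transition state the forecaster offered 1.72 Å, which is 0.23 Å too short.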